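`C[c:4]1o[c:6](C)[cH:5][cH:8]1.COC(OC)[CH:9]=[O:3]`

The ring in which the bonds change has six atoms: C4, C8, C5, C6, O3 and C9. We write the step on the board, labels and all: `C[c:4]1o[c:6](C)[cH:5][cH:8]1.COC(OC)[CH:9]=[O:3]>>COC(OC)[C@@H:9]1[C@:4]2(C)O[C@@:6](C)([CH:5]=[CH:8]2)[O:3]1`. As drawn, from left to right, this step is a hetero-Diels-Alder reaction of a diene with a heterodienophile. Two bonds form, C4-C9 and C6-O3. C9-O3 drops to a single bond. C4-C8 drops to a single bond, C5-C6 drops to a single bond, and C8-C5 rises to a double bond. The transition state is exo.

One saddle point stands between these two ends, so let us ask about it plainly. How high is it? Which kind of energy do we quote, and where do we start counting? We fix a convention to begin with: unless the sentence names something else, read every energy as electronic energy at ωB97M-V/def2-TZVP on geometries from B3LYP-D3(BJ)/def2-SVP in the gas phase and every barrier as measured from the separated molecules. For the bare electronic energy, the calculation finds a barrier that comes to 18.0 kcal/mol in electronic energy above the separated molecules at ωB97M-V/def2-TZVP//B3LYP-D3(BJ)/def2-SVP in the gas phase.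

Now we go through the kinds of energy, one at a time. Zero-point energy is the vibrational energy that every molecule retains at absolute zero. With that term included, we have a barrier that comes to 19.9 kcal/mol in electronic energy with zero-point energy above the separated molecules at ωB97M-V/def2-TZVP//B3LYP-D3(BJ)/def2-SVP in the gas phase. Next on the board comes a barrier that comes to 18.9 kcal/mol in enthalpy above the separated molecules at ωB97M-V/def2-TZVP//B3LYP-D3(BJ)/def2-SVP in the gas phase. Free energy brings us to a barrier that comes to 33.8 kcal/mol in free energy (harmonic, 1 atm) above the separated molecules at ωB97M-V/def2-TZVP//B3LYP-D3(BJ)/def2-SVP in the gas phase. With the low modes treated in Grimme's way, we write a barrier that comes to 34.2 kcal/mol in free energy (low modes after Grimme, 1 atm) above the separated molecules at ωB97M-V/def2-TZVP//B3LYP-D3(BJ)/def2-SVP in the gas phase. Then we move the standard state, and the harmonic treatment stands at a barrier that comes to 31.9 kcal/mol in free energy (harmonic, 1 M) above the separated molecules at ωB97M-V/def2-TZVP//B3LYP-D3(BJ)/def2-SVP in the gas phase. The treatment of low modes at that standard state stands at a barrier that comes to 32.3 kcal/mol in free energy (low modes after Grimme, 1 M) above the separated molecules at ωB97M-V/def2-TZVP//B3LYP-D3(BJ)/def2-SVP in the gas phase.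

All of this starts from the separated molecules. What happens if we start from the complex that the two partners form? The electronic energy then gives a barrier that comes to 23.9 kcal/mol in electronic energy above the complex of the two partners at ωB97M-V/def2-TZVP//B3LYP-D3(BJ)/def2-SVP in the gas phase. The free-energy counterpart is a barrier that comes to 27.3 kcal/mol in free energy (low modes after Grimme, 1 atm) above the complex of the two partners at ωB97M-V/def2-TZVP//B3LYP-D3(BJ)/def2-SVP in the gas phase. How far apart do the two zeros lie? Counted from the complex of the two partners the barrier in electronic energy at B3LYP-D3(BJ)/def2-SVP in the gas phase is 8.4 kcal/mol higher than counted from the separated molecules. The depth of the complex is no sharp number here: in a double-zeta basis close partners borrow each other's basis functions, and that lowers both the complex and the transition state by a few kcal/mol against the separated molecules.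

Where does the step lead? The path closes with a 0.1 kcal/mol reaction energy in electronic energy between the minima at the two ends of the path at ωB97M-V/def2-TZVP//B3LYP-D3(BJ)/def2-SVP in the gas phase. We also note a 7.4 kcal/mol reaction energy in electronic energy between the minima at the two ends of the path at B3LYP-D3(BJ)/def2-SVP in the gas phase.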